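Look at what sits on the reacting atoms in the reaction as drawn: `O=S(=O)(c1ccccc1)[CH:1]=[N+:9]=[N-:2].C[C:3]#[CH:7]>>C[C:3]1=[CH:7][C@@H:1](S(=O)(=O)c2ccccc2)[N:9]=[N:2]1`. As drawn, from left to right, this step is a 1,3-dipolar cycloaddition of a diazo compound to an alkyne.

Start with the left-hand molecule. What does C1 carry? Three things: a hydrogen, a sulfonyl group whose sulfur also holds two oxygens and a phenyl ring, and the nitrogen N9. C1 and N9 are joined by a double bond, and N9 is joined by another double bond to the end nitrogen N2. The formal charges sit on the nitrogens: plus on N9, minus on N2.

Now the other molecule, propyne. Its triple bond joins C3 and C7. C3 carries a methyl group and C7 carries a hydrogen. So the two ends of the alkyne differ, and the two ends of the diazo unit differ as well. Which end bonds to which? As drawn, C1 bonds to C7, the carbon with the hydrogen, and N2 bonds to C3, the carbon with the methyl group.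

Which bonds change? Two bonds form: C1-C7 and N2-C3. Of the bonds already there, C1-N9 drops to a single bond, and the triple bond C7-C3 drops to a double bond. N2-N9 is drawn as a double bond on both sides of the arrow. No atom leaves, and both molecules end up whole in one product.

What is new in that product? A five-membered ring of C1, C7, C3, N2 and N9, with no formal charges left. C1 now bears four different neighbours: its hydrogen, its sulfonyl group, C7 and N9, and the drawing gives this carbon a defined configuration.

Both barriers count from the separated molecules, at B3LYP-D3(BJ)/def2-SVP, with geometries and harmonic frequencies of that level, as ideal gases at 298.15 K and 1 atm each; in this class two molecules meet at the saddle point. A Gibbs free energy of activation adds to the electronic barrier the changes in zero-point energy, thermal enthalpy and, times minus the temperature, entropy. 12.3 kcal/mol in electronic energy, 24.9 kcal/mol in free energy: a correction of +12.6 kcal/mol. By itself the entropy term is +12.1 kcal/mol: two molecules that moved freely are one unit at the saddle point, and that motion is now vibration. Over 227 counted reactions of the class: a median of +12.8 kcal/mol, +11.6 kcal/mol to +14.4 kcal/mol for four in five; here it lies inside that range. What to try on a further reaction of the class: add 12.8 kcal/mol, allow a margin of 1.6 kcal/mol; at least four cases in five stayed inside that. For this reaction the sum is 25.1 kcal/mol, the computed barrier 24.9 kcal/mol: a gap of 0.2 kcal/mol, inside the margin.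

How often such an estimate holds was counted on some computed cases of the class; for further cases it may hold less often.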